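`CC(=O)[C@H:5]([CH:9]=[CH2:3])[O:6][C:1](C)=[CH2:7]`

A: Start with the ring in which the bonds change: C1, O6, C5, C9, C3 and C7. In `CC(=O)[C@H:5]([CH:9]=[CH2:3])[O:6][C:1](C)=[CH2:7]` these six atoms already form a chain, open between C7 and C3.
B: Read the chain for me.
A: C7 is the methylene end of the enol ether, drawn double to C1. C1 carries a methyl group and O6. O6 is bonded to C5, which bears the acetyl group and the vinyl group made of C9 and C3.
B: And the changes?
A: C7-C3 forms and O6-C5 breaks. C1-O6 rises to a double bond, and so does C5-C9. C7-C1 drops to a single bond, as does C9-C3. The result is `CC(=O)/[CH:5]=[CH:9]/[CH2:3][CH2:7][C:1](C)=[O:6]`, an enone with a second ketone at the other end of the chain.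
B: So one step, with six reacting atoms in a ring at the saddle point. Which shape?
A: The located saddle point is a boat, with the carbonyl of the acetyl group on C5 turned s-cis to the forming C5-C9 double bond.
B: Then my questions. How high is the barrier? And which number do we mean by that word?
A: A convention comes before any number: energies are given in electronic energy at ωB97M-V/def2-TZVP//B3LYP-D3(BJ)/def2-SVP in the gas phase, unless something else is named, and a barrier is counted from the reactant at its lowest located minimum.
B: Give me the bare value.
A: The saddle point stands at a barrier of 33.8 kcal/mol in electronic energy above the reactant at its lowest located minimum at ωB97M-V/def2-TZVP//B3LYP-D3(BJ)/def2-SVP in the gas phase.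
B: Next kind, zero-point energy. Remind me what it is.
A: It is the vibrational energy that a molecule keeps even in its lowest vibrational state.
B: With it included?
A: That gives a barrier of 32.7 kcal/mol in electronic energy with zero-point energy above the reactant at its lowest located minimum at ωB97M-V/def2-TZVP//B3LYP-D3(BJ)/def2-SVP in the gas phase.
B: Enthalpy?
A: The computed value is a barrier of 32.3 kcal/mol in enthalpy above the reactant at its lowest located minimum at ωB97M-V/def2-TZVP//B3LYP-D3(BJ)/def2-SVP in the gas phase.
B: Free energy?
A: Here we have a barrier of 33.5 kcal/mol in free energy (harmonic, 1 atm) above the reactant at its lowest located minimum at ωB97M-V/def2-TZVP//B3LYP-D3(BJ)/def2-SVP in the gas phase.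
B: What if the low modes are treated differently?
A: Then it is a barrier of 33.1 kcal/mol in free energy (low modes after Grimme, 1 atm) above the reactant at its lowest located minimum at ωB97M-V/def2-TZVP//B3LYP-D3(BJ)/def2-SVP in the gas phase.
B: And the other standard state?
A: With the harmonic treatment the calculation returns a barrier of 33.5 kcal/mol in free energy (harmonic, 1 M) above the reactant at its lowest located minimum at ωB97M-V/def2-TZVP//B3LYP-D3(BJ)/def2-SVP in the gas phase.
B: Now keep the geometries and change the level. What does each one give?
A: Side by side, with the saddle point and the minima on both sides kept as optimised at B3LYP-D3(BJ)/def2-SVP, the barrier in electronic energy above the reactant at its lowest located minimum in the gas phase comes to 25.3 kcal/mol at B3LYP-D3(BJ)/def2-SVP, 25.7 kcal/mol at B3LYP/6-31G(d), 33.6 kcal/mol at ωB97X-D/def2-SVP, 32.9 kcal/mol at ωB97X-D/def2-TZVP and 33.8 kcal/mol at ωB97M-V/def2-TZVP.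
B: How do they shift against the geometry's own level?
A: For one, set against B3LYP-D3(BJ)/def2-SVP, B3LYP/6-31G(d)//B3LYP-D3(BJ)/def2-SVP moves the barrier, counted from the reactant at its lowest located minimum, by 0.4 kcal/mol, which counts as about the same, both in electronic energy in the gas phase.
B: The range-separated functional, small basis?
A: Set against B3LYP-D3(BJ)/def2-SVP, ωB97X-D/def2-SVP//B3LYP-D3(BJ)/def2-SVP raises the barrier, counted from the reactant at its lowest located minimum, by 8.3 kcal/mol, both in electronic energy in the gas phase.
B: And with the triple-zeta basis?
A: Set against B3LYP-D3(BJ)/def2-SVP, ωB97X-D/def2-TZVP//B3LYP-D3(BJ)/def2-SVP raises the barrier, counted from the reactant at its lowest located minimum, by 7.6 kcal/mol, both in electronic energy in the gas phase.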